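The question is how high the barrier of the step `CN(C)C(=O)[C@@H]1C[C@:7]2(C)[N:4]=[CH:1][C@H:5]1[N:3]=[N:6]2>>CN(C)C(=O)[C@@H]1C[C:7](C)=[N:4][CH:1]=[CH:5]1.[N:3]#[N:6]` stands and what its transition state looks like.

The forecaster could see the structures, the bonds that change, the level and the medium. It could see no calculated length, bond order or energy, so each item below starts as an expectation.

As drawn, from left to right, this step is a retro-Diels-Alder loss of dinitrogen from the bicyclic adduct of an azine and an alkene.

The reactant `CN(C)C(=O)[C@@H]1C[C@:7]2(C)[N:4]=[CH:1][C@H:5]1[N:3]=[N:6]2` is bicyclic, with a six-membered carbon-and-nitrogen ring that carries the dimethylamide group. A bridge of two doubly bonded nitrogens, N3 and N6, spans C5 and C7. C7 is quaternary, bonded to a methyl group, a ring methylene, N4 and N6. C5 is bonded to C1, N3 and the ring carbon that bears the dimethylamide group, and it keeps one hydrogen. As drawn, C7-N6 breaks and N3-C5 breaks, N6-N3 ends as the triple bond of dinitrogen, and `C[C:7]1=[N:4][CH:1]=[CH:5][C@H](C(=O)N(C)C)C1` stays behind. In that ring, C7-N4 rises to a double bond, C1-N4 drops to a single bond and C5-C1 rises to a double bond.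

The forecaster reasoned that the two breaking bonds would be unequal. It expected positive charge building at C7 to be stabilised by the methyl group and, mistakenly, far more strongly by the lone pair of N4, which in fact lies in the plane of the imine and is poorly aligned with the breaking C7-N6 bond. Loss of N3 from C5 would leave a cation beside an electron-poor imine carbon with no donor group. The forecaster concluded that C7-N6 should be considerably longer at the transition state and that N3-C5 should be stretched only modestly. The forecaster pictured the departing nitrogen unit as still holding on to C5. The forecaster reasoned that two things should lower the barrier: a leaving group that already has a nitrogen-nitrogen double bond, and the help it had assumed at C7 in the leading cleavage. The forecaster inferred a barrier figure from these two points. The forecaster judged the transition state central because one bond would be stretched strongly.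

Take the lengths in turn, starting at the methyl-bearing carbon. The optimised structures have C7-N6 at 1.52 Å at the reactant end of the path and C7-N6 at 1.80 Å at the transition state. The forecast of 2.20 Å for C7-N6 is 0.40 Å longer than the calculated value.

The other breaking bond sits at the methine carbon. The calculation has N3-C5 at 1.51 Å at the reactant end of the path and N3-C5 at 1.83 Å at the transition state. The forecast of 1.70 Å for N3-C5 is 0.13 Å shorter than the calculated value and counts as a hit. The guess that C7-N6 would be considerably longer than N3-C5 does not hold: the two lengths are nearly equal.

Next comes the energy of the step. Unless something else is named, an energy here is an electronic energy with zero-point energy at ωB97M-V/def2-TZVP on geometries from B3LYP-D3(BJ)/def2-SVP in the gas phase, and a barrier is counted from the reactant at its lowest located minimum. For the step as a whole there is a reaction energy of -38.2 kcal/mol in electronic energy with zero-point energy between the separate, relaxed molecules of the two sides at ωB97M-V/def2-TZVP//B3LYP-D3(BJ)/def2-SVP in the gas phase. The climb to the saddle point is the quantity asked for, and the calculation finds a barrier in electronic energy with zero-point energy above the reactant at its lowest located minimum at ωB97M-V/def2-TZVP//B3LYP-D3(BJ)/def2-SVP in the gas phase that comes to 10.1 kcal/mol. The blind forecast of 28.0 kcal/mol for the barrier in electronic energy with zero-point energy above the reactant at its lowest located minimum at ωB97M-V/def2-TZVP//B3LYP-D3(BJ)/def2-SVP in the gas phase lies 17.9 kcal/mol over the calculated value.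

What remains is the look of the saddle point. The bond orders are of Wiberg's kind, in the IAO basis and the charges are IAO charges, at B3LYP-D3(BJ)/def2-SVP. How far have the two breaking bonds come? The bond order of C7-N6 at the transition state, 0.58, and that of N3-C5, 0.58, are about the same. In the calculation, C7-N6 has made 37% of its change in bond order at the transition state, and N3-C5 has made 38% of its change in bond order. At the transition state, N3-C5 and C7-N6 are about equally far along, and along the path N3-C5 and C7-N6 change together. The path runs in one stage. Around the ring the structure carries a C7-N4 bond order of 1.23 at the transition state, a C5-C1 bond order of 1.23 and a C1-N4 bond order of 1.60. The departing pair of nitrogens has an N6-N3 bond order of 2.32. On average the two breaking bonds stand at 38% of their change in bond order. The blind forecast that the transition state would be central does not hold: the saddle point is early.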